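The bonds to be made and broken can be read straight off the labels in `C/[N+:5]([CH2-:4])=[CH:9]\C#N.CC(=O)[C:8](C)=[CH2:2]>>CC(=O)[C@:8]1(C)[CH2:4][N:5](C)[C@H:9](C#N)[CH2:2]1`. As drawn, from left to right, this step is a 1,3-dipolar cycloaddition of an azomethine ylide to an alkene. Two bonds form, C9-C2 and C4-C8, both of them carbon to carbon. No atom leaves either molecule: everything on the left of the arrow ends up in the one product on the right.

Take the ylide first, `C/[N+:5]([CH2-:4])=[CH:9]\C#N`. Its working atoms are C4, N5 and C9. C4 is a methylene end with two hydrogens and the formal negative charge. N5 carries the formal positive charge and a methyl group, and it is joined to C9 by a double bond. C9 carries one hydrogen and the cyano group, so the nitrile carbon stands right next to a reacting atom.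

The alkene, `CC(=O)[C:8](C)=[CH2:2]`, brings C2 and C8. C2 is a plain methylene end with two hydrogens. C8 is the substituted end: it has no hydrogen and carries a methyl group and an acetyl group, so the ketone carbonyl also stands right next to a reacting atom.

The labels show how the ends pair up. The methylene end C2 goes to C9, the carbon with the cyano group, and the methylene end C4 goes to C8, the carbon with the methyl and acetyl groups. C2-C8 drops to a single bond, and so does N5-C9. C4-N5 is drawn as a single bond on both sides of the arrow.

The product, `CC(=O)[C@:8]1(C)[CH2:4][N:5](C)[C@H:9](C#N)[CH2:2]1`, is a pyrrolidine, a five-membered ring with one nitrogen. Walking round it from the nitrogen gives N5, C4, C8, C2, C9 and back to N5. The methyl group stays on N5. C8 now has four carbon neighbours: C4, C2, its methyl group and the acetyl carbonyl carbon. C9 keeps its hydrogen and its cyano group, and its ring neighbours are N5 and C2. C4 and C2 are the two ring methylenes. C8 and C9 are both drawn as stereocentres. The ketone and the nitrile come through as drawn, with no change at either group.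

The transition state that connects these structures is endo, with the ketone carbonyl s-cis to the reacting C2-C8 double bond.

How far a bond has come means the share that it has made of its change in Wiberg bond order between the path's two ends; energies are electronic, at B3LYP-D3(BJ)/def2-SVP, in the gas phase, counted from the complex of the two partners. The barrier comes to 2.0 kcal/mol, the reaction energy to -40.5 kcal/mol. The saddle point in numbers: C9-C2 2.29 Å (bond order 0.31) and C4-C8 2.57 Å (bond order 0.18). The 258 steps of its class, computed alike, have a median of 27% for how far the two forming bonds have come at the saddle point, and eight of ten lie between 20% and 30%; here it is 22% on the mean: this step lies inside that span. Cut in two at their median reaction energy, -43.0 kcal/mol, these steps stand so: the more downhill half has its saddle points at a median of 26%, the other half at 27%: within a point of each other: in this class the two halves do not part; this step is of the less downhill half. Three classes computed alike, in the order of their median reaction energies, each with that median and with the median of how far the bonds have come at its saddle points: this step's class, 258 steps: -43.0 kcal/mol, 27%; a hetero-Diels-Alder reaction of a diene with a heterodienophile, 614 steps: -15.4 kcal/mol, 43%; a loss of carbon monoxide from a pyrrole-2,3-dione to an imidoylketene, 49 steps: +39.7 kcal/mol, 75%. On a next step of this step's class allow for 7 points to either side of the class's median: eight of ten or more of its steps lie within that. For steps much like this one the more reliable ωB97M-V/def2-TZVP puts the reaction energy about 10 kcal/mol lower than B3LYP-D3(BJ)/def2-SVP does, which would make it about -50 kcal/mol for this step. At ωB97M-V/def2-TZVP the median reaction energy for this step's class would be about -52 kcal/mol in place of -43.0 kcal/mol. At ωB97M-V/def2-TZVP the median reaction energy for the loss of carbon monoxide from a pyrrole-2,3-dione to an imidoylketene would be about +31 kcal/mol in place of +39.7 kcal/mol.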